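Here is today's step, and I want you to begin with the groups on the reacting atoms: `COC(=O)[C:2]#[N+:3][S-:6].C[C:8](C)=[CH:4]OC(F)(F)F>>COC(=O)[C:2]1=[N:3][S:6][C:8](C)(C)[C@H:4]1OC(F)(F)F`. What sits where? In the left-hand molecule C2 carries the ester group, N3 stands between C2 and S6, and S6 is the terminal atom with the formal negative charge, while N3 has the formal positive charge. In the alkene C8 carries two methyl groups, and C4 carries one hydrogen and the trifluoromethoxy group. Which bonds must change? C2-C4 forms and S6-C8 forms. C4-C8 drops to a single bond, and the product shows a double bond between C2 and N3. Count the atoms C2, N3, S6, C8 and C4 and you have a five-membered ring in the drawn product. As drawn, from left to right, this step is a 1,3-dipolar cycloaddition of a nitrile sulfide to an alkene.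

Now to the energies. The saddle point and the minima on both sides were optimised at B3LYP-D3(BJ)/def2-SVP in gas phase, and every other level you meet today is a single point on those geometries. Two questions are open. How high is the barrier at the level of the geometry? And what number does each of the other levels give for this same saddle point? What follows is electronic energy at B3LYP-D3(BJ)/def2-SVP in the gas phase wherever nothing else is named, with each barrier counted from the separated molecules. For this step the calculation gives a 4.6 kcal/mol barrier in electronic energy above the separated molecules at B3LYP-D3(BJ)/def2-SVP in the gas phase. The step as a whole comes with a -45.6 kcal/mol reaction energy in electronic energy between the separate, relaxed molecules of the two sides at B3LYP-D3(BJ)/def2-SVP in the gas phase.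

What do you get if you keep the basis set and change the functional? Take B3LYP/def2-SVP. Here you find a 15.0 kcal/mol barrier in electronic energy above the separated molecules at B3LYP/def2-SVP//B3LYP-D3(BJ)/def2-SVP in the gas phase. Beside it stands a -34.7 kcal/mol reaction energy in electronic energy between the separate, relaxed molecules of the two sides at B3LYP/def2-SVP//B3LYP-D3(BJ)/def2-SVP in the gas phase. Going from B3LYP-D3(BJ)/def2-SVP to B3LYP/def2-SVP//B3LYP-D3(BJ)/def2-SVP, in electronic energy in the gas phase, raises the barrier, counted from the separated molecules, by 10.4 kcal/mol.

Now do the opposite: keep the functional of the geometry and change the basis set, which brings you to B3LYP-D3(BJ)/def2-TZVP. What is the barrier there? You find a 9.1 kcal/mol barrier in electronic energy above the separated molecules at B3LYP-D3(BJ)/def2-TZVP//B3LYP-D3(BJ)/def2-SVP in the gas phase. With it comes a -41.2 kcal/mol reaction energy in electronic energy between the separate, relaxed molecules of the two sides at B3LYP-D3(BJ)/def2-TZVP//B3LYP-D3(BJ)/def2-SVP in the gas phase. Going from B3LYP-D3(BJ)/def2-SVP to B3LYP-D3(BJ)/def2-TZVP//B3LYP-D3(BJ)/def2-SVP, in electronic energy in the gas phase, raises the barrier, counted from the separated molecules, by 4.5 kcal/mol.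

Two levels remain, each with another functional. Which number belongs to ωB97X-D/def2-SVP? You get an 8.6 kcal/mol barrier in electronic energy above the separated molecules at ωB97X-D/def2-SVP//B3LYP-D3(BJ)/def2-SVP in the gas phase. The step as a whole carries a -52.3 kcal/mol reaction energy in electronic energy between the separate, relaxed molecules of the two sides at ωB97X-D/def2-SVP//B3LYP-D3(BJ)/def2-SVP in the gas phase. Going from B3LYP-D3(BJ)/def2-SVP to ωB97X-D/def2-SVP//B3LYP-D3(BJ)/def2-SVP, in electronic energy in the gas phase, raises the barrier, counted from the separated molecules, by 4.0 kcal/mol.

And ωB97M-V/def2-TZVP, the remaining level? Here the computed result is a 10.0 kcal/mol barrier in electronic energy above the separated molecules at ωB97M-V/def2-TZVP//B3LYP-D3(BJ)/def2-SVP in the gas phase. The step as a whole comes with a -54.5 kcal/mol reaction energy in electronic energy between the separate, relaxed molecules of the two sides at ωB97M-V/def2-TZVP//B3LYP-D3(BJ)/def2-SVP in the gas phase. Going from B3LYP-D3(BJ)/def2-SVP to ωB97M-V/def2-TZVP//B3LYP-D3(BJ)/def2-SVP, in electronic energy in the gas phase, raises the barrier, counted from the separated molecules, by 5.4 kcal/mol.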